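`[CuH:3]<-1(<-[CH:2](CN(C2=NCCN2)c2c(Br)cccc2Br)=[CH2:1]1)<-[C:5]1N(C=CN1c1c(C)cc(C)cc1C)c1c(C)cc(cc1C)C`

A: Our organic partner is a terminal alkene, C1-C2, held side-on on Cu3, and the same copper also carries H3 as a hydride. C2 bears a side chain ending in an amine that carries a dibromophenyl group and a cyclic guanidine. Here is the step: `[CuH:3]<-1(<-[CH:2](CN(C2=NCCN2)c2c(Br)cccc2Br)=[CH2:1]1)<-[C:5]1N(C=CN1c1c(C)cc(C)cc1C)c1c(C)cc(cc1C)C>>[Cu:3](<-[C:5]1N(c2c(C)cc(C)cc2C)C=CN1c1c(C)cc(C)cc1C)[C@@H:2](CN(c1c(Br)cccc1Br)C1=NCCN1)[CH3:1]`

B: Arrows in the drawing mark ligand atoms that lend electrons to the metal, and neighbouring carbons with arrows are held side-on as one unit. At the start Cu3 bears a dimesityl imidazolylidene carbene.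

A: What else sits on the metal?

B: Only the alkene and H3 besides that ligand. The mesityl groups, the dibromophenyl group and the cyclic guanidine appear unchanged on both sides of the drawing.

A: Then what moves?

B: What happens here is the shift of a hydride from copper to the end carbon of a bound alkene. In the drawing C1-H3 forms while Cu3-H3 and Cu3-C1 break. The end drawing is a copper alkyl: Cu3-C2 remains, C1 is now a methyl group, C2 is drawn as a stereocentre, and Cu3-C5 is still there.

A: Where does this stand in the whole cycle?

B: This is one step of the cycle, from a complex treated as formed.

A: Who decided which alkene carbon takes H3?

B: The direction of addition was fixed by the drawing and not found by the calculation, and the direction with Cu3 on C1 is not told here.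

A: And does the hydride go to another group of the molecule before the alkene?

B: Whether the hydride would take another group of the molecule first was not examined.

A: Which spin state applies?

B: The complex was computed as a singlet at all three points. Both geometries and energies are those of OrbMol v2, a neural network potential; OrbMol v2 approximates ωB97M-V/def2-TZVPD, and a small network taught at this level on like steps corrected geometries and energies alike.

A: Start with the copper and its hydride.

B: Cu3-H3 is 1.57 Å in the first minimum and 1.61 Å at the saddle point. Cu3-C1 is 2.02 Å both in the first minimum and at the transition state.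

A: What about the alkene carbons?

B: In the first minimum C2-C1 is 1.38 Å, at the saddle point 1.45 Å.

A: And the new link to H3?

B: C1-H3 is 1.59 Å in the transition structure.

A: How is the carbene held at that point?

B: Cu3-C5 is 1.91 Å at the saddle.

A: What can you give me past the top?

B: No bond lengths are given for the end, as too few were checked.

A: On to the energies.

B: The zero is the starting minimum, in gas-phase electronic energy. The step has a 13.4 kcal/mol barrier. The path started from one starting conformer.

A: And the product side?

B: The second minimum sits 19.3 kcal/mol below the first.

A: What about the moving hydrogen in those energies?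

B: Zero-point energy is left out of the electronic energies, and a hydrogen moves in this step.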